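`CO[C:5]1=[N:8][C@H:7](c2c(F)c(F)c(F)c(F)c2F)[CH2:1]1`

A ring of four atoms, C1, C5, N8 and C7, holds its substituents on two carbons: C5 bears a methoxy group and a double bond to N8, while C7 bears a pentafluorophenyl group and one hydrogen. C1 is an unsubstituted methylene carbon joined to both C5 and C7. The reaction as drawn is `CO[C:5]1=[N:8][C@H:7](c2c(F)c(F)c(F)c(F)c2F)[CH2:1]1>>CO[C:5](/[N:8]=[CH:7]\c1c(F)c(F)c(F)c(F)c1F)=[CH2:1]`. The step drawn here, read from left to right, is a four-electron ring opening of a 1-azetine.

Reading across the arrow, C1-C7 breaks. C1-C5 rises to a double bond, N8-C7 rises to a double bond, and C5-N8 drops to a single bond. The methoxy group stays on C5, which now carries the methylene end, and the aromatic ring stays on C7. The four atoms of the former ring remain linked as an open chain, C1, C5, N8, C7.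

The saddle point of this step and the minima on both sides were optimised at B3LYP-D3(BJ)/def2-SVP. Two other levels, B3LYP/def2-SVP and M06-2X/6-311+G(d,p), enter as single points on those geometries. How high is the barrier to opening this ring at each of the three levels? And how far does each single-point barrier stand from the barrier at the geometry's own level?

What follows is electronic energy at B3LYP-D3(BJ)/def2-SVP in the gas phase wherever nothing else is named, with each barrier counted from the reactant at its lowest located minimum. Taking the first single-point level, in electronic energy in the gas phase, the change from B3LYP-D3(BJ)/def2-SVP to B3LYP/def2-SVP//B3LYP-D3(BJ)/def2-SVP raises the barrier, counted from the reactant at its lowest located minimum, by 1.2 kcal/mol. For the second, in electronic energy in the gas phase, the change from B3LYP-D3(BJ)/def2-SVP to M06-2X/6-311+G(d,p)//B3LYP-D3(BJ)/def2-SVP raises the barrier, counted from the reactant at its lowest located minimum, by 5.8 kcal/mol.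

Now the barriers themselves. The opening of the ring faces a barrier of 37.0 kcal/mol in electronic energy above the reactant at its lowest located minimum at B3LYP-D3(BJ)/def2-SVP in the gas phase. The first single-point level assigns the same saddle point a barrier of 38.2 kcal/mol in electronic energy above the reactant at its lowest located minimum at B3LYP/def2-SVP//B3LYP-D3(BJ)/def2-SVP in the gas phase. The second assigns it a barrier of 42.7 kcal/mol in electronic energy above the reactant at its lowest located minimum at M06-2X/6-311+G(d,p)//B3LYP-D3(BJ)/def2-SVP in the gas phase.

A separate question concerns the two ends of the path: how do the open chain and the ring stand in energy? For this pair the calculation gives a 2.1 kcal/mol reaction energy in electronic energy between the separate, relaxed molecules of the two sides at B3LYP-D3(BJ)/def2-SVP in the gas phase. The first single-point level assigns the pair a 3.4 kcal/mol reaction energy in electronic energy between the separate, relaxed molecules of the two sides at B3LYP/def2-SVP//B3LYP-D3(BJ)/def2-SVP in the gas phase. The second assigns it a 7.3 kcal/mol reaction energy in electronic energy between the separate, relaxed molecules of the two sides at M06-2X/6-311+G(d,p)//B3LYP-D3(BJ)/def2-SVP in the gas phase.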